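In `O=[C:4]=[CH2:2].CC(C)[C:5](C)=[C:7]=O>>CC(C)[C@:5]1(C)[C:4](=O)[CH2:2][C:7]1=O`, the left side carries two hydrogens on C2 and, on C5, a methyl group and an isopropyl group. As drawn, from left to right, this step is a [2+2] cycloaddition of two ketenes to a cyclobutane-1,3-dione. The molecule `[CH2:2]=[C:4]=O` is the unsubstituted ketene: C2 is a methylene end, double-bonded to C4, and C4 bears an oxygen. The molecule `C[C:5](=[C:7]=O)C(C)C` is a disubstituted ketene: C5 is double-bonded to C7, and C7 bears an oxygen. The right side holds a single molecule, `CC(C)[C:5]1(C)[C:4](=O)[CH2:2][C:7]1=O`, a four-membered ring with two ketone groups. Two bonds are new on that side. C2-C7 forms from the methylene end to the carbonyl carbon of the disubstituted ketene, and C4-C5 forms from the carbonyl carbon of the unsubstituted ketene to the substituted end of its partner. C2-C4 drops to a single bond, and C5-C7 drops to a single bond. Read round the ring, the atoms run C2, C4, C5, C7, with the two carbonyl carbons C4 and C7 on opposite corners. C5 has four carbon neighbours in the product: C4, C7, the methyl carbon and the branching carbon of the isopropyl group. C2 has two carbon neighbours, C4 and C7, and two hydrogens.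

The energies are electronic, in the gas phase; reaction energies are differences between the separate, relaxed molecules of the two sides; the geometries come from B3LYP-D3(BJ)/def2-SVP and stay the same at both levels. At B3LYP/def2-SVP this step's reaction energy is -23.1 kcal/mol; at B3LYP-D3(BJ)/def2-SVP it is -29.5 kcal/mol: the reaction energy shifts by -6.4 kcal/mol. Over 52 counted steps of this class, the median shift is -7.3 kcal/mol and eight of ten fall between -7.9 kcal/mol and -5.2 kcal/mol; among those counted, this step lies inside that span. On a further step of the class, the reaction energy at B3LYP-D3(BJ)/def2-SVP is estimated as the one at B3LYP/def2-SVP less 7.3 kcal/mol, usually to within 2.1 kcal/mol (how far the span above reaches from its median); what the margin covers is the shift's spread among the counted steps, not the error of either level. Applied to this step, the rule turns -23.1 kcal/mol into -30.4 kcal/mol (less 7.3 kcal/mol); the value computed at B3LYP-D3(BJ)/def2-SVP is -29.5 kcal/mol; 0.9 kcal/mol apart, inside the margin.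

How often such an estimate holds was counted on some computed cases of the class; for further cases it may hold less often.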